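`C[CH2:3][C:9](C)(O)[OH:6].C[N:8]=[O:4]`

I begin with the groups as drawn. C9 carries two hydroxyl groups, a methyl group and an ethyl group. C3 is the methylene carbon of that ethyl group, and it sits directly on C9. O6 is one of the hydroxyl oxygens, and H6 is its hydrogen. In the partner, N8 carries a methyl group and a double bond to O4.

I write the step out: `C[CH2:3][C:9](C)(O)[OH:6].C[N:8]=[O:4]>>C[C:9](O)=[O:6].C[N:8]([OH:4])[CH2:3]C`.

Now I read the changes off the two sides. C3-C9 breaks. C3-N8 forms. H6-O6 breaks. O4-H6 forms. C9-O6 rises to a double bond. N8-O4 drops to a single bond. I count the atoms involved: at the saddle point, the reacting atoms form a ring of six atoms.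

The saddle point and the minima on both sides were optimised at B3LYP-D3(BJ)/def2-SVP. I take that as my starting level. Every other level here is a single point on those optimised structures. How high is the barrier at each level? What is the reaction energy? How far, and which way, does each level shift the barrier?

I fix the convention: the level is B3LYP-D3(BJ)/def2-SVP in the gas phase and the energies are given in electronic energy, unless something else is named; a barrier is counted from the separated molecules.

For the optimised structures themselves, I have a barrier in electronic energy above the separated molecules at B3LYP-D3(BJ)/def2-SVP in the gas phase that comes to 53.1 kcal/mol. Beside it stands a -27.4 kcal/mol reaction energy in electronic energy between the separate, relaxed molecules of the two sides at B3LYP-D3(BJ)/def2-SVP in the gas phase.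

I set the dispersion term aside next. This gives a barrier in electronic energy above the separated molecules at B3LYP/def2-SVP//B3LYP-D3(BJ)/def2-SVP in the gas phase that comes to 59.9 kcal/mol. The two sides then stand at a -28.5 kcal/mol reaction energy in electronic energy between the separate, relaxed molecules of the two sides at B3LYP/def2-SVP//B3LYP-D3(BJ)/def2-SVP in the gas phase. I note the term's own effect: at B3LYP-D3(BJ)/def2-SVP, in electronic energy, the D3(BJ) dispersion term lowers the barrier, counted from the separated molecules, by 6.8 kcal/mol.

Now I take the next single point. The saddle point here has a barrier in electronic energy above the separated molecules at M06-2X/def2-TZVP//B3LYP-D3(BJ)/def2-SVP in the gas phase that comes to 66.2 kcal/mol. For the overall step I write down a -25.6 kcal/mol reaction energy in electronic energy between the separate, relaxed molecules of the two sides at M06-2X/def2-TZVP//B3LYP-D3(BJ)/def2-SVP in the gas phase. I record the shift: going from B3LYP-D3(BJ)/def2-SVP to M06-2X/def2-TZVP//B3LYP-D3(BJ)/def2-SVP, in electronic energy in the gas phase, raises the barrier, counted from the separated molecules, by 13.1 kcal/mol.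

One single point remains. The calculation arrives at a barrier in electronic energy above the separated molecules at ωB97M-V/def2-TZVP//B3LYP-D3(BJ)/def2-SVP in the gas phase that comes to 68.3 kcal/mol. For the two sides I have a -24.9 kcal/mol reaction energy in electronic energy between the separate, relaxed molecules of the two sides at ωB97M-V/def2-TZVP//B3LYP-D3(BJ)/def2-SVP in the gas phase. I close the list with the shift: going from B3LYP-D3(BJ)/def2-SVP to ωB97M-V/def2-TZVP//B3LYP-D3(BJ)/def2-SVP, in electronic energy in the gas phase, raises the barrier, counted from the separated molecules, by 15.2 kcal/mol.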